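`[CH:5]#[CH:4].COC(=O)c1ccc([S:1][OH:6])cc1`

Sulfur S1 in `COC(=O)c1ccc([S:1][OH:6])cc1` carries a hydroxyl group, with O6 on sulfur and H6 on O6, and is attached to a benzene ring that bears a methyl ester group para to it. Its partner `[CH:5]#[CH:4]` is ethyne: C4 and C5 are joined by a triple bond, and each carries one hydrogen and no other substituent. With labels, the step is `[CH:5]#[CH:4].COC(=O)c1ccc([S:1][OH:6])cc1>>COC(=O)c1ccc([S@:1]([CH:4]=[CH2:5])=[O:6])cc1`. As drawn, from left to right, this step is a syn addition of a sulfenic acid to an alkyne over five centres, giving the vinyl sulfoxide. C4-S1 forms, joining the sulfur to one alkyne carbon. C5-H6 forms at the other alkyne carbon, and O6-H6 breaks, which takes H6 from oxygen to carbon. In `[CH2:5]=[CH:4][S@:1](=[O:6])c1ccc(C(=O)OC)cc1` the link between C4 and C5 is drawn as a double bond. C4 now bears S1 and one hydrogen, and C5 is a terminal methylene carbon that includes H6. S1 now bears the aryl ring, C4 and O6, with O6 drawn doubly bound, and its configuration is specified in the drawing.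

Barriers from the separated molecules, in electronic energy, in the gas phase, on geometries optimised at B3LYP-D3(BJ)/def2-SVP. 8.6 kcal/mol at B3LYP-D3(BJ)/def2-SVP, 9.5 kcal/mol at B3LYP-D3(BJ)/def2-TZVP: this step's barrier moves by +0.9 kcal/mol between the two. Computed alike, 338 steps of its class show a median move of +1.7 kcal/mol; eight of ten moves range from +1.2 kcal/mol to +2.8 kcal/mol: this step lies under the lower end of that span. The B3LYP-D3(BJ)/def2-TZVP barrier of a next step computed alike is estimated from its B3LYP-D3(BJ)/def2-SVP barrier by adding the class's median, and 1.1 kcal/mol is the allowance: for eight of ten or more of the counted steps the allowance was enough. With nothing added this step's barriers at B3LYP-D3(BJ)/def2-SVP and at B3LYP-D3(BJ)/def2-TZVP lie 0.9 kcal/mol apart; adding the median gives 10.3 kcal/mol and leaves 0.8 kcal/mol: within the allowance; the allowance is the greater distance from the median to an end of the span, so a step past the end nearer the median may still lie within it. The 338 steps counted include this step.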